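`CC(=O)N(C)[C:9](=[CH2:5])[CH-:6][N+:7]#[C:3]C`

A methyl group sits on C3, C5 is a methylene end, and C9 bears an amide nitrogen that carries a methyl and an acetyl group, in the step `CC(=O)N(C)[C:9](=[CH2:5])[CH-:6][N+:7]#[C:3]C>>CC(=O)N(C)[C:9]1=[CH:6][N:7]=[C:3](C)[CH2:5]1`.

As drawn, from left to right, this step is a 1,5-electrocyclisation of a C-vinyl nitrile ylide.

What is the molecule on the left? The reactant `[CH2:5]=[C:9]([CH-:6][N+:7]#[C:3]C)N(C)C(C)=O` is an open chain with two formal charges. C6 bears one hydrogen and the negative charge, and N7 bears the positive charge. C9 stands between C5 and C6, with a double bond to C5 and a single bond to C6.

What is the molecule on the right? The product `CC(=O)N(C)C1=CN=C(C)C1` is neutral, with a five-membered ring of four carbons and one nitrogen. Its ring holds two double bonds, one between two carbons and one between carbon and nitrogen.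

Which bonds are new, and which are gone? C3-C5 forms, and it is the one new bond of the step: it joins the two ends of the open chain and closes the ring. No pair of bonded atoms on the left comes apart. C5-C9 drops to a single bond, and C6-C9 rises to a double bond. C3-N7, a triple bond on the left, is a double bond on the right.

What sits at the ends of the new bond? C3 carries its methyl group and C5 carries two hydrogens, and C5 is the one ring atom on the right that has no double bond.

A reaction energy here is the product side's energy less the reactant side's, taken between the reactant and the product, each at its lowest located minimum; throughout this class one molecule becomes another; geometries, harmonic frequencies and energies are all computed at B3LYP-D3(BJ)/def2-SVP in the gas phase; 298.15 K, every species an ideal gas at 1 atm. For this step the calculation gives a reaction energy of -44.1 kcal/mol in electronic energy and of -38.7 kcal/mol in free energy: its correction is +5.4 kcal/mol. The correction splits into +1.5 kcal/mol from zero-point energy and thermal enthalpy and +3.9 kcal/mol from the entropy term.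

Class aside, over 14,077 computed steps in which one molecule becomes another, none larger than 26 non-hydrogen atoms, the corrections have their median at 0.0 kcal/mol; -1.7 kcal/mol to +2.8 kcal/mol holds four in five; without a class to go by, the estimate is the electronic reaction energy itself, give or take 2.8 kcal/mol. The 99 steps counted for this class have their median correction at +3.4 kcal/mol, and four in five of the corrections lie between +2.6 kcal/mol and +4.0 kcal/mol; the step told here stands over that range. Knowing the class sharpens the estimate: add 3.4 kcal/mol to the electronic reaction energy of a further step to reach the one in free energy, margin 0.8 kcal/mol, that range's farthest reach from its median; such a margin covers the correction alone and says nothing of how accurate either reaction energy is.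

On this step the coarser rule adds nothing: -44.1 kcal/mol against -38.7 kcal/mol computed, 5.4 kcal/mol apart, outside the coarser rule's margin of 2.8 kcal/mol. The class's rule on this step: -44.1 kcal/mol plus 3.4 kcal/mol gives -40.7 kcal/mol, 2.0 kcal/mol from the computed -38.7 kcal/mol, outside the class's margin of 0.8 kcal/mol; of the two the class's rule lands nearer. On the same geometries the more reliable ωB97M-V/def2-TZVP gives this step an electronic reaction energy of -52.1 kcal/mol.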